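`C[C:2](C)=[S+:8][O-:9].COC(=O)[C:3](OC(C)=O)=[CH2:7]`

Let me see what sits where. C2 carries two methyl groups and is double-bonded to S8. S8 bears a formal positive charge and O9 a formal negative one. On the other molecule, C7 is a bare methylene end, and C3 carries an ester group and an acetoxy group. I write the step out: `C[C:2](C)=[S+:8][O-:9].COC(=O)[C:3](OC(C)=O)=[CH2:7]>>COC(=O)[C@@:3]1(OC(C)=O)[O:9][S:8][C:2](C)(C)[CH2:7]1`. Two bonds must form. C2-C7 is one new bond. O9-C3 is the other new bond. I follow the ring round: C2, S8, O9, C3, C7. That makes five atoms, and the transition state is exo, with the methyl ester's carbonyl group s-cis to the C3-C7 double bond. The step drawn here, read from left to right, is a 1,3-dipolar cycloaddition of a sulfine (a thiocarbonyl oxide) to an alkene.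

What could be guessed from the structures alone? The forecaster reasoned that C2 would be the electron-rich end of the dipole, which is probably mistaken, as in a sulfine that end is normally the oxygen. From that premise it reasoned that C2 would attack C7. The forecaster thought the ester group would pull density away from C7. It expected the acetoxy oxygen to donate into the alkene and temper its reactivity somewhat. The forecaster judged the alkene moderately activated overall. For the energy of reaction, the forecaster reasoned that trading two pi bonds for two sigma bonds would release a great deal. It expected the weak sulfur-oxygen single bond in the ring to take back part of that gain. It expected the new quaternary carbon C3 to take back some as well.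

Now I need an energy. The level is ωB97M-V/def2-TZVP//B3LYP-D3(BJ)/def2-SVP in the gas phase and the energies are given in electronic energy, unless something else is named; a barrier is counted from the separated molecules. I go to the saddle point, and the calculation gives a barrier of 20.6 kcal/mol in electronic energy above the separated molecules at ωB97M-V/def2-TZVP//B3LYP-D3(BJ)/def2-SVP in the gas phase. The blind forecast of 16.0 kcal/mol for the barrier in electronic energy above the separated molecules at ωB97M-V/def2-TZVP//B3LYP-D3(BJ)/def2-SVP in the gas phase came out 4.6 kcal/mol too low.

How much does that climb depend on the level? I keep the geometries and set the levels side by side. On the geometries optimised at B3LYP-D3(BJ)/def2-SVP, the saddle point's and those of the minima on both sides, the barrier in electronic energy above the separated molecules in the gas phase comes to 7.7 kcal/mol at B3LYP-D3(BJ)/def2-SVP, 20.4 kcal/mol at M06-2X/def2-TZVP, 7.3 kcal/mol at PBE0-D3(BJ)/def2-SVP, 16.4 kcal/mol at PBE0-D3(BJ)/def2-TZVP and 20.6 kcal/mol at ωB97M-V/def2-TZVP. I measure each against the level of the geometries, one at a time. In electronic energy in the gas phase, the change from B3LYP-D3(BJ)/def2-SVP to PBE0-D3(BJ)/def2-SVP//B3LYP-D3(BJ)/def2-SVP moves the barrier, counted from the separated molecules, by 0.4 kcal/mol, which counts as about the same. I move to the next one. In electronic energy in the gas phase, the change from B3LYP-D3(BJ)/def2-SVP to PBE0-D3(BJ)/def2-TZVP//B3LYP-D3(BJ)/def2-SVP raises the barrier, counted from the separated molecules, by 8.7 kcal/mol. One remains. In electronic energy in the gas phase, the change from B3LYP-D3(BJ)/def2-SVP to M06-2X/def2-TZVP//B3LYP-D3(BJ)/def2-SVP raises the barrier, counted from the separated molecules, by 12.7 kcal/mol.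

Where does the step lead? The path ends with a -22.3 kcal/mol reaction energy in electronic energy between the minima at the two ends of the path at ωB97M-V/def2-TZVP//B3LYP-D3(BJ)/def2-SVP in the gas phase. The geometry's level has a -24.1 kcal/mol reaction energy in electronic energy between the minima at the two ends of the path at B3LYP-D3(BJ)/def2-SVP in the gas phase. The free molecules give a -34.5 kcal/mol reaction energy in electronic energy between the separate, relaxed molecules of the two sides at ωB97M-V/def2-TZVP//B3LYP-D3(BJ)/def2-SVP in the gas phase. The blind forecast of -29.0 kcal/mol for the reaction energy in electronic energy between the separate, relaxed molecules of the two sides at ωB97M-V/def2-TZVP//B3LYP-D3(BJ)/def2-SVP in the gas phase came out 5.5 kcal/mol too high.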